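Right, the step as drawn: `C[N+:3]([B-:9](F)(F)[CH2:1][C:8](C(F)F)=[CH2:7])=[CH2:5]>>C[N:3]([B:9](F)F)[CH2:5][CH2:7][C:8](C(F)F)=[CH2:1]`. C7-C5 has to form and C1-B9 has to break. The rest I read off the drawing. N3-C5 drops to a single bond. C7-C8 drops to a single bond. C8-C1 rises to a double bond. The formal charges on N3 and B9 are gone in the product.

Now the one change. The difluoromethyl member starts from `[CH2:7]=[C:8]([CH2:1][B-:9](F)(F)[N+:3](=[CH2:5])C)C(F)F`. The 3-cyanophenyl member starts from `[CH2:7]=[C:8]([CH2:1][B-:9](F)(F)[N+:3](=[CH2:5])C)c1cccc(C#N)c1`. Only the group on C8 differs. Where does that put it? C8 keeps its three neighbours: C1, C7 and the group. It stands next to C7, the carbon of the new bond, and next to C1, the carbon of the bond that breaks. I have two things to settle. What does swapping that group do to the barrier? And what does it do to each of the two bonds beside it?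

I take the barrier now. Energies are given in electronic energy at ωB97M-V/def2-TZVP//B3LYP-D3(BJ)/def2-SVP in the gas phase and a barrier is counted from the reactant at its lowest located minimum, unless something else is named. In the calculation, going from the 3-cyanophenyl member to the difluoromethyl member raises the barrier in electronic energy above the reactant at its lowest located minimum at ωB97M-V/def2-TZVP//B3LYP-D3(BJ)/def2-SVP in the gas phase by 2.4 kcal/mol, from 8.9 kcal/mol to 11.3 kcal/mol.

On to the saddle point of each member. In each, C1, C8, C7, C5, N3 and B9 form a ring of six atoms, in a chair. Next I need a measure of how far a bond has come. The bond orders are of Wiberg's kind, in the IAO basis, at B3LYP-D3(BJ)/def2-SVP. Where do the two members stand along the path? The transition state is early in both members.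

I take C7-C5 now, the bond on one side of C8. The two members are about the same in the C7-C5 distance and the share of its change in bond order that C7-C5 has made, all at the transition state. I note that and move on.

Then C1-B9, on the other side of C8. How long is it at the saddle point? C1-B9 at the transition state of the 3-cyanophenyl member, 1.77 Å, is shorter than that bond at the transition state of the difluoromethyl member, 1.81 Å. And how far has its bond order moved? The share of its change in bond order that C1-B9 has made at the transition state of the difluoromethyl member, 30%, is larger than that at the transition state of the 3-cyanophenyl member, 24%. How do the two bonds stand against each other within one member? For the 3-cyanophenyl member I can say it: at the transition state of the 3-cyanophenyl member, C1-B9 is less advanced than C7-C5.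

Now the far end of the step. The difluoromethyl member arrives at `C=C(CCN(C)B(F)F)C(F)F`, the 3-cyanophenyl member at `C=C(CCN(C)B(F)F)c1cccc(C#N)c1`. For these end points, the calculation has it that the reaction energy in electronic energy between the reactant and the product, each at its lowest located minimum at ωB97M-V/def2-TZVP//B3LYP-D3(BJ)/def2-SVP in the gas phase for the difluoromethyl member, -22.1 kcal/mol, is higher than that for the 3-cyanophenyl member, -23.8 kcal/mol.

One more look at the barriers remains, with the method that gave the geometries. There, the barrier in electronic energy above the reactant at its lowest located minimum at B3LYP-D3(BJ)/def2-SVP in the gas phase for the 3-cyanophenyl member, 4.7 kcal/mol, is lower than that for the difluoromethyl member, 7.5 kcal/mol.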